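`O=c1o[cH:9][cH:5][cH:1][cH:4]1.[CH:6]#[CH:8]>>O=C1O[C@H:9]2[CH:5]=[CH:1][C@@H:4]1[CH:6]=[CH:8]2`

`O=c1o[cH:9][cH:5][cH:1][cH:4]1.O=[N+]([O-])c1ccc([C:8]#[CH:6])cc1>>O=C1O[C@@H:9]2[CH:5]=[CH:1][C@H:4]1[CH:6]=[C:8]2c1ccc([N+](=O)[O-])cc1`

Taken from left to right as drawn, each of the two reactions is a Diels-Alder reaction of a 2-pyrone with an alkyne.

Same in the hydrogen member and the 4-nitrophenyl member: one partner on the left-hand side is the pyrone, a six-membered ring made of the ring oxygen, the carbonyl carbon and the four ring carbons C4, C1, C5 and C9. C4 is bonded to the carbonyl carbon, C9 to the ring oxygen. The other partner is a terminal alkyne, with C6 bearing a hydrogen and triple-bonded to C8. The right-hand side of each member is one bicyclic molecule.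

Two bonds are new on the right-hand side: C4-C6 and C9-C8. Note for later: no bond between two atoms is gone. C4-C1 and C5-C9 drop to single bonds, and C1-C5 rises to a double bond. C6-C8 is a triple bond on the left-hand side and a double bond on the right-hand side.

One group is changed between the members, and it is the group on C8. In the hydrogen member it is a hydrogen; in the 4-nitrophenyl member it is a benzene ring bearing a nitro group. On both sides of the reaction this group sits directly on C8, an atom whose bonds change: on the alkyne carbon at the left, on the ring carbon bonded to C9 at the right. The nitro group stands further off, para on that benzene ring.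

Structures are not part of the comparison: reactants and products are those optimised at B3LYP-D3(BJ)/def2-SVP for both levels; reaction energies are ranked with their signs, the more negative being the lower, and not ranked at 1.0 kcal/mol or less apart; one definition serves both members: right-hand side less left-hand side, taken between the separate, relaxed molecules of the two sides; only the level changes; the reaction energies stay electronic and in the gas phase.

The hydrogen member's reaction energy at B3LYP/def2-SVP amounts to -31.5 kcal/mol, the 4-nitrophenyl member's to -27.5 kcal/mol; the hydrogen member's reaction energy is the lower of the two, by 4.0 kcal/mol.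

At B3LYP-D3(BJ)/def2-SVP the hydrogen member shows a reaction energy of -37.4 kcal/mol, the 4-nitrophenyl member one of -36.2 kcal/mol: a difference of 1.2 kcal/mol, and the hydrogen member lies lower.

On paper, the 4-nitrophenyl member's reaction forwards and the hydrogen member's backwards add up to an exchange, whose energy is the 4-nitrophenyl member's reaction energy less the hydrogen member's.

On going from B3LYP/def2-SVP to B3LYP-D3(BJ)/def2-SVP the reaction energy of the hydrogen member shifts by -5.9 kcal/mol, the one of the 4-nitrophenyl member by -8.7 kcal/mol; that takes the difference from +4.0 kcal/mol to +1.2 kcal/mol: a change of 2.8 kcal/mol.

Within the class (550 counted pairs from 320 reactions), one reaction energy shifts by 8.9 kcal/mol and a pair's difference by 1.2 kcal/mol (median sizes); in eight pairs out of ten the difference changes by 2.3 kcal/mol at most; of 433 pairs with a lower member at B3LYP/def2-SVP, that member is still the lower at B3LYP-D3(BJ)/def2-SVP in 377, the other one in 4, and the call is too close in 52; the pairs counted for the class include this pair.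

For a pair of the class that was not counted, no correction is applied: the difference at B3LYP/def2-SVP is taken over at B3LYP-D3(BJ)/def2-SVP, and eight times out of ten that misses by 2.3 kcal/mol or less; in 377 of the 433 ranked pairs the lower member stays the same; single reaction energies are shifted at least twice as much, 8.9 kcal/mol against 1.2 kcal/mol in the median; the 2.3 kcal/mol reflects how the differences scatter, not how accurate either level is.

Held against that rule, this pair's difference changes by 2.8 kcal/mol, outside the rule's 2.3 kcal/mol; at B3LYP/def2-SVP as at B3LYP-D3(BJ)/def2-SVP, the lower reaction energy belongs to the hydrogen member.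

How often such an estimate holds was counted on some computed cases of the class; for further cases it may hold less often.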